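In the bicyclic lactone `COC(=O)[C:3]1=[CH:1][C@H:4]2[C@@](C)([N+](=O)[O-])C[C@@H:9]1[O:5][C:6]2=O`, the ester group sits on C3, the alkene carbon double-bonded to C1. C4 carries the lactone carbonyl carbon C6 and stands next to the quaternary carbon with its methyl and nitro groups. C9 carries the ring oxygen O5 and is joined to C3 and to a methylene group. The carbocycle has six ring atoms. The bridge of O5 and C6 spans C4 and C9.

The step as drawn is `COC(=O)[C:3]1=[CH:1][C@H:4]2[C@@](C)([N+](=O)[O-])C[C@@H:9]1[O:5][C:6]2=O>>COC(=O)[C:3]1=[CH:9]C[C@](C)([N+](=O)[O-])[CH:4]=[CH:1]1.O=[C:6]=[O:5]`. As drawn, from left to right, this step is a retro-Diels-Alder loss of carbon dioxide from the bicyclic adduct of a 2-pyrone and an alkene. The two bonds C4-C6 and C9-O5 break, and the bridge leaves as carbon dioxide. C4-C1 and C3-C9 rise to double bonds, while C1-C3 drops to a single bond. O5-C6 rises to a double bond.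

The forecaster reasoned that conjugation of the ester group on C3 with the shifting double bond would moderate the barrier. It reasoned that opening the bicyclic framework should moderate it as well. The forecaster expected a downhill reaction from the formation of carbon dioxide and a conjugated diene.

The height of the barrier now needs a convention. What follows is electronic energy at ωB97M-V/def2-TZVP on geometries from B3LYP-D3(BJ)/def2-SVP in the gas phase wherever nothing else is named, with each barrier counted from the reactant at its lowest located minimum. The climb to the saddle point comes to a 38.2 kcal/mol barrier in electronic energy above the reactant at its lowest located minimum at ωB97M-V/def2-TZVP//B3LYP-D3(BJ)/def2-SVP in the gas phase. The blind forecast of 32.0 kcal/mol for the barrier in electronic energy above the reactant at its lowest located minimum at ωB97M-V/def2-TZVP//B3LYP-D3(BJ)/def2-SVP in the gas phase was 6.2 kcal/mol too low.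

Electronic energy alone treats the nuclei as resting at the bottom of the potential surface. Zero-point energy is the vibrational energy that every molecule retains even in its lowest vibrational state. Including it brings a 35.4 kcal/mol barrier in electronic energy with zero-point energy above the reactant at its lowest located minimum at ωB97M-V/def2-TZVP//B3LYP-D3(BJ)/def2-SVP in the gas phase. Going from electronic energy to electronic energy with zero-point energy at B3LYP-D3(BJ)/def2-SVP in the gas phase lowers the barrier, counted from the reactant at its lowest located minimum, by 2.8 kcal/mol. Enthalpy is the next kind of energy, with a 35.8 kcal/mol barrier in enthalpy above the reactant at its lowest located minimum at ωB97M-V/def2-TZVP//B3LYP-D3(BJ)/def2-SVP in the gas phase. The harmonic treatment then places a 34.7 kcal/mol barrier in free energy (harmonic, 1 atm) above the reactant at its lowest located minimum at ωB97M-V/def2-TZVP//B3LYP-D3(BJ)/def2-SVP in the gas phase. The molar standard state shows a 34.7 kcal/mol barrier in free energy (harmonic, 1 M) above the reactant at its lowest located minimum at ωB97M-V/def2-TZVP//B3LYP-D3(BJ)/def2-SVP in the gas phase. Separate handling of the low modes leads to a 34.9 kcal/mol barrier in free energy (low modes after Grimme, 1 atm) above the reactant at its lowest located minimum at ωB97M-V/def2-TZVP//B3LYP-D3(BJ)/def2-SVP in the gas phase. Its molar counterpart is a 34.9 kcal/mol barrier in free energy (low modes after Grimme, 1 M) above the reactant at its lowest located minimum at ωB97M-V/def2-TZVP//B3LYP-D3(BJ)/def2-SVP in the gas phase.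

From where is the barrier counted? Back in bare electronic energy, the count may also begin where the path itself begins. That start gives a 37.4 kcal/mol barrier in electronic energy above the minimum at the reactant end of the path at ωB97M-V/def2-TZVP//B3LYP-D3(BJ)/def2-SVP in the gas phase.

What remains is where the step leads. The optimisation yields a reaction energy of -8.9 kcal/mol in electronic energy between the minima at the two ends of the path at B3LYP-D3(BJ)/def2-SVP in the gas phase. The path has a reaction energy of -5.7 kcal/mol in electronic energy between the minima at the two ends of the path at ωB97M-V/def2-TZVP//B3LYP-D3(BJ)/def2-SVP in the gas phase. Full separation brings a reaction energy of -2.0 kcal/mol in electronic energy between the separate, relaxed molecules of the two sides at ωB97M-V/def2-TZVP//B3LYP-D3(BJ)/def2-SVP in the gas phase. The blind forecast of -15.0 kcal/mol for the reaction energy in electronic energy between the separate, relaxed molecules of the two sides at ωB97M-V/def2-TZVP//B3LYP-D3(BJ)/def2-SVP in the gas phase was 13.0 kcal/mol too low.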